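Reading the drawing `C[C@H:5]1[CH:8]=[CH:3][C@@H:6]1C>>C/[CH:5]=[CH:8]/[CH:3]=[CH:6]/C`: a methyl group on C5, a methyl group on C6, and only a hydrogen on each of C8 and C3.

The step drawn here, read from left to right, is an electrocyclic ring opening of a cyclobutene.

The reactant is a dimethylcyclobutene: a four-membered carbon ring with one double bond in it. Going round the ring, C5 is bonded to C8, C8 to C3 by the double bond, C3 to C6, and C6 back to C5. C5 and C6 are the two saturated ring carbons. Each bears one methyl group and one hydrogen, and each is a stereocentre. As drawn, the two methyl groups stand trans to each other across the ring. C8 and C3 are the alkene carbons, and each bears one hydrogen. The whole molecule is a neutral hydrocarbon of six carbons, with no heteroatom and no formal charge.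

Four bonds change, all of them among the ring carbons. C5-C6, the single bond between the two methyl-bearing carbons, breaks, and the ring opens. C5-C8 rises to a double bond. C3-C6 rises to a double bond. C8-C3 drops to a single bond. The product is an open-chain hexadiene with its new double bonds at C5-C8 and C3-C6, both drawn trans. C5 and C6 are now alkene carbons, each bearing its methyl group and one hydrogen.

Both barriers are electronic energies in the gas phase, counted from the reactant at its lowest located minimum, on geometries from B3LYP-D3(BJ)/def2-SVP. From B3LYP/def2-SVP to B3LYP-D3(BJ)/def2-SVP this step's barrier goes from 31.1 kcal/mol to 31.3 kcal/mol: by +0.2 kcal/mol. Of its class 208 steps are computed alike: for them that move has a median of -0.7 kcal/mol, and eight of ten lie between -1.0 kcal/mol and +0.1 kcal/mol: this step lies over the upper end of that span. In eight of ten or more of these steps the class's median, added to the barrier at B3LYP/def2-SVP, gave the barrier at B3LYP-D3(BJ)/def2-SVP to within 0.8 kcal/mol: on a next step of the class computed alike allow for that much. Tried on this step: 30.4 kcal/mol expected, 31.3 kcal/mol found at B3LYP-D3(BJ)/def2-SVP: off by 0.9 kcal/mol, outside the allowance.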